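Notes to self on the tetramethylaziridine fork. Reading the drawing of `CC1(C)[N:7](C)[C@@H:8]1C`: a three-membered ring of one nitrogen and two carbons. N7 carries a methyl group. C8 carries one methyl group and the hydrogen H8. The other ring carbon carries two methyl groups and takes no part in either channel. There is no second molecule; both channels are unimolecular reactions of this one reactant.

Channel 1 is `CC1(C)[N:7](C)[C@@H:8]1C>>CC1(C)[NH+:7](C)[C-:8]1C`. C8-H8 breaks and N7-H8 forms, and the drawn product has a positive formal charge on N7 next to a negative one on C8, with the ring kept.

Channel 2 is `CC1(C)[N:7]([CH3:1])[C@@H:8]1C>>CC1(C)[N+:7]([CH2-:1])=[C:8]1C.[H][H]`. Here the methyl carbon on nitrogen, C1, comes in with its hydrogen H1. C1-H1 breaks, C8-H8 breaks, and H8-H1 forms. In the drawn product C8-N7 rises to a double bond inside the ring, and C1 is left with a negative formal charge next to the positive N7. At the saddle point the reacting atoms form a ring of five atoms.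

What would one expect from the structures alone? The forecaster reasoned that the shift in channel 1 should need only a stretched bond to hydrogen and a bend toward a neighbouring atom. It thought that the nitrogen lone pair would be well placed to take the hydrogen, and that the adjacent opposite charges would partly compensate. For channel 2 the forecaster argued that two distant hydrogens would have to meet while two bonds to hydrogen break. It also expected that a double bond inside the small ring would add to the price. The forecaster judged that channel 1 would have the clearly lower barrier.

Conventions before any energy: barriers are counted from the reactant as the data set optimised it; unless something else is named they are given in electronic energy, in the gas phase, at ωB97X-D3/def2-TZVP. The energies at ωB97X-D3/def2-TZVP are those of the data set of Grambow, Pattanaik and Green; the set checked for each saddle point that the motion of the imaginary mode fits the bonds that change and reports no path followed down from any of them; bond orders, charges and any energy named at B3LYP-D3(BJ)/def2-SVP are ours, on the data set's geometries. On the ranking, the blind forecast that channel 1 would have the lower barrier holds: the barrier in electronic energy at ωB97X-D3/def2-TZVP in the gas phase (above the reactant as the data set optimised it) on channel 2, 88.8 kcal/mol, is higher than that on channel 1, 79.9 kcal/mol. As for the size of the difference: the blind forecast of 25.0 kcal/mol for the gap by which channel 1 would lie below the other, both barriers taken in electronic energy at ωB97X-D3/def2-TZVP in the gas phase (above the reactant as the data set optimised it), came out 16.1 kcal/mol too large.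

Now the geometries. The optimised saddle point has N7-H8 at 1.18 Å and C8-H8 at 1.35 Å at the transition state of channel 1. For bond changes and charges, charges are IAO charges and bond orders are Wiberg bond orders in the IAO basis, at B3LYP-D3(BJ)/def2-SVP on the data set's geometries. On position, the transition state of channel 1 is central. Turning to channel 2, its saddle point shows H8-H1 at 0.87 Å and C1-H1 at 1.86 Å and C8-H8 at 1.70 Å at the transition state of channel 2. Of the two breaking bonds there, C8-H8 at the transition state of channel 2, 1.70 Å, is shorter than C1-H1, 1.86 Å. In terms of progress, at the transition state of channel 2, H8-H1, C1-H1 and C8-H8 are about equally far along, and the transition state of channel 2 is late.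

The hydrogens differ in charge between the two saddle points. In the calculation one finds H8 with a charge of 0.23 e at the transition state of channel 1, beside C8 with a charge of -0.19 e and N7 with a charge of -0.31 e. Channel 2 has H1 with a charge of -0.06 e at the transition state of channel 2 and H8 with a charge of -0.02 e.

For the product sides, the reaction energy in electronic energy at ωB97X-D3/def2-TZVP in the gas phase (between the two sides as the data set optimised them) on channel 2, 74.6 kcal/mol, is higher than that on channel 1, 51.5 kcal/mol.

For the two barriers told, the barrier in electronic energy at ωB97X-D3/def2-TZVP in the gas phase (above the reactant as the data set optimised it) of channel 2 lies 8.9 kcal/mol above that of channel 1. No winner is named among these channels: the data set holds further channels from this reactant that are not told here.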